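Bonds to make and break in `CC(=O)[C:7]#[N+:2][S-:5].[CH2:3]=[O:9]>>CC(=O)[C:7]1=[N:2][S:5][O:9][CH2:3]1`: C7-C3 and S5-O9 have to form, and no bond has to break outright. As drawn, from left to right, this step is a 1,3-dipolar cycloaddition of a nitrile sulfide to a carbonyl group. This way round is one of two ways in which these two partners could add; calculation alone does not settle which way such partners take in an experiment. One partner is a nitrile sulfide carrying an acetyl group: the carbonyl carbon of that group is joined to C7, C7 is triply bonded to N2, and N2, with a formal plus charge, is bonded to S5, which has a formal minus charge. The other partner is formaldehyde, with C3 as its methylene end and O9 as its oxygen. C7-N2 is a double bond in the product, and C3-O9 drops to a single bond. The product carries no formal charges. Its ring has five atoms, in the order C7, N2, S5, O9, C3. As its zero a barrier has the separated molecules; one level serves throughout, B3LYP-D3(BJ)/def2-SVP, and the energies are electronic; nothing was optimised in a solvent model: the gas-phase geometries are kept, and the energy in such a model is computed on them as they are. From the gas phase to a conductor-like polarizable continuum model of acetonitrile this step's barrier goes from 7.6 kcal/mol to 9.1 kcal/mol: a change of +1.5 kcal/mol. Across the 49 steps counted in this class, the same change of medium shifts the barrier by +3.8 kcal/mol in the median, and by +2.1 kcal/mol to +5.4 kcal/mol in eight of ten; this step, itself not counted, lies below that span; most steps with a note of their own were left out of such counts, and so was this one. As for a further step of this class, the class's rule gives that step's barrier in the conductor-like model of acetonitrile as the one in the gas phase plus 3.8 kcal/mol, in most cases within 1.7 kcal/mol, the span's greatest distance from the median; the margin is as wide as the shift scatters in the class and says nothing of a model's accuracy. For the step at hand, 7.6 kcal/mol plus 3.8 kcal/mol gives 11.4 kcal/mol, beside 9.1 kcal/mol computed in the conductor-like model of acetonitrile, and that leaves 2.3 kcal/mol, outside the margin; without the 3.8 kcal/mol of the rule the gap is 1.5 kcal/mol, the smaller of the two: here the 3.8 kcal/mol takes the estimate further off.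

How often such an estimate holds was counted on some computed cases of the class; for further cases it may hold less often.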